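`C[C:8](/[CH:5]=[N:2]/c1ccc(-c2ccoc2)cc1)=[N+:3]=[N-:7]`

One bond has to be made, N2-N7, and no link between two atoms has to be broken: `C[C:8](/[CH:5]=[N:2]/c1ccc(-c2ccoc2)cc1)=[N+:3]=[N-:7]>>C[c:8]1[cH:5][n:2](-c2ccc(-c3ccoc3)cc2)[n:7][n:3]1`. As drawn, from left to right, this step is a ring closure of an alpha-diazoimine to a 1,2,3-triazole. The reactant is one open-chain molecule whose reacting atoms stand in a row of five: N7, N3, C8, C5, N2. N7 is the terminal nitrogen of the diazo group and carries the formal negative charge as drawn. N3, its neighbour, carries the formal positive charge and is joined by a double bond to C8. Beside N3, C8 bears a methyl group and C5. C5 bears one hydrogen and is joined by a double bond to N2, the imine nitrogen. N2 bears an aryl group: a benzene ring that holds a furan ring in the para position, linked through a furan carbon that is not adjacent to the oxygen. The two ends of the row, N7 and N2, are the atoms that meet. When N2-N7 closes, the five atoms make up a five-membered ring with three adjacent nitrogens and two carbons, and both formal charges are gone. In a drawing of this ring with alternating bonds, N2-C5 and N3-C8 each drop to a single bond and C5-C8 rises to a double bond. N2 now has three single bonds, to C5, N7 and the aryl group, and N7 is bonded to two nitrogens. B3LYP-D3(BJ)/def2-SVP for energies, geometries and harmonic frequencies alike, an ideal gas at 298.15 K and 1 atm; in this class one molecule passes through the saddle point, and barriers count from the minimum at the reactant end of the path. Zero-point energy, thermal enthalpy and entropy all change on the way up; the first two changes, and minus the temperature times the third, make the electronic barrier a free energy of activation. A correction of +1.2 kcal/mol leads from this step's barrier of 6.6 kcal/mol in electronic energy to 7.8 kcal/mol in free energy. One molecule keeps its translation and nearly all its rotation: the entropy term alone comes to +2.0 kcal/mol. Among 38 steps of this class the correction runs from +0.2 kcal/mol to +1.1 kcal/mol in four cases of five, with +0.8 kcal/mol as its median; the step told here lies over that range. To estimate a further step of this class, add 0.8 kcal/mol to its electronic barrier and expect to be within 0.6 kcal/mol, as for at least four in five counted steps. On this step the rule predicts 7.4 kcal/mol, the calculation finds 7.8 kcal/mol, 0.4 kcal/mol away, inside the margin; the margin is the greater distance from the median to an end of the range, so a step past the end nearer the median may still fall inside it.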